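`C/[N:7]=[C:3](\c1ccc(Cl)cc1)[O:5][c:9]1ccccc1`

Two bonds carry this case, C9-N7 to be made and C9-O5 to be broken, and you can read both off the reaction as drawn: `C/[N:7]=[C:3](\c1ccc(Cl)cc1)[O:5][c:9]1ccccc1>>C[N:7]([C:3](c1ccc(Cl)cc1)=[O:5])[c:9]1ccccc1`. As drawn, from left to right, this step is a Chapman rearrangement.

What do you have on the left? An aryl imidate, built around one central carbon, C3. That carbon bears a phenyl ring with a chlorine para to the point of attachment, it is joined by a single bond to the oxygen O5, and it is joined by a double bond to the nitrogen N7. What does N7 carry besides C3? One methyl group, and you will find no other substituent there. And O5? It links C3 to C9, a carbon of a phenyl ring with no substituent of its own.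

Which parts of the molecule stay as they are? You can see that the chlorinated ring stays on C3, the methyl group stays on N7, and the plain phenyl ring stays intact, with C9 as its point of attachment on both sides of the arrow. So what changes at the four reacting atoms? C9-O5 breaks, which leaves O5 bonded to C3 alone, and O5-C3 rises to a double bond. C9-N7 forms, and C3-N7 drops to a single bond.

What is new on the right? You now have a tertiary amide: N7 bears the methyl group, the phenyl ring through C9, and C3, while C3 has become a carbonyl carbon with O5 as its oxygen.

Geometries from B3LYP-D3(BJ)/def2-SVP; on them electronic energies in the gas phase, barriers from the reactant at its lowest located minimum. From B3LYP/def2-SVP to B3LYP-D3(BJ)/def2-SVP this step's barrier goes from 39.4 kcal/mol to 39.6 kcal/mol: by +0.2 kcal/mol. Of its class 102 steps are computed alike: for them that move has a median of -0.3 kcal/mol, and eight of ten lie between -1.2 kcal/mol and +0.2 kcal/mol: this step lies at the upper edge of that span. A small median move, -0.3 kcal/mol: on a next step of this class computed alike allow for 0.9 kcal/mol around the barrier at B3LYP/def2-SVP with the median added: so near the sum came to the barrier at B3LYP-D3(BJ)/def2-SVP in eight of ten or more of these steps. Tried on this step: 39.1 kcal/mol expected, 39.6 kcal/mol found at B3LYP-D3(BJ)/def2-SVP: off by 0.5 kcal/mol, inside the allowance.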